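`C/[CH:9]=[CH:7]\CC#N.C1CC1[C:10](=[O:5])[O:2][OH:4]>>C[C@H:9]1[C@@H:7](CC#N)[O:4]1.C1CC1[C:10]([OH:5])=[O:2]`

`C/[CH:9]=[CH:7]\CO.C1CC1[C:10](=[O:5])[O:2][OH:4]>>C[C@H:9]1[C@@H:7](CO)[O:4]1.C1CC1[C:10]([OH:5])=[O:2]`

The pair shown is made of two reactions of a single class: each time, from left to right as drawn, an epoxidation of an alkene by a peracid (the Prilezhaev reaction).

The single change between the two structures is the group on C7: a cyanomethyl group in the cyanomethyl member, a hydroxymethyl group in the hydroxymethyl member. On the left-hand side of each reaction stand two molecules: an alkene whose double bond joins C9 and C7, with a methyl group on C9, and the cyclopropyl peracid, in which C10 bears O5 as its carbonyl oxygen and O2 as the link to O4, with H4 on O4. On the right-hand side stand an epoxide, in which O4 bridges C7 and C9, and the cyclopropyl carboxylic acid, in which C10 bears O2 as its carbonyl oxygen and O5 carries the former H4. The right-hand side has three bonds that the left-hand side lacks: C9-O4, C7-O4 and H4-O5. Two bonds are gone: O4-H4 and O4-O2. C9-C7 drops to a single bond, C10-O5 drops to a single bond, and O2-C10 rises to a double bond. The changed group is bonded through its methylene carbon directly to C7, an atom whose bonds change: an alkene carbon on the left-hand side, a carbon of the epoxide ring on the right-hand side. The cyano group and the hydroxyl group stand one bond out from that methylene carbon.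

The same structures, those optimised at B3LYP-D3(BJ)/def2-SVP, are used at both levels; neither the kind of energy nor the medium changes: each number is an electronic reaction energy in the gas phase; reaction energies are ranked with their signs, the more negative being the lower, and not ranked at 1.0 kcal/mol or less apart; both reaction energies are defined alike: the difference between the separate, relaxed molecules of the two sides, with the left-hand side subtracted. At B3LYP-D3(BJ)/def2-SVP the reaction energy of the cyanomethyl member is -50.1 kcal/mol and that of the hydroxymethyl member -53.1 kcal/mol; the two differ by 3.0 kcal/mol, with the hydroxymethyl member the lower. At ωB97M-V/def2-TZVP the cyanomethyl member shows a reaction energy of -52.0 kcal/mol, the hydroxymethyl member one of -54.5 kcal/mol; the difference comes to 2.5 kcal/mol, and the lower value belongs to the hydroxymethyl member. Subtracting the cyanomethyl member's reaction energy from the hydroxymethyl member's gives the energy of a formal exchange: the hydroxymethyl member's reaction forwards, the cyanomethyl member's backwards. Putting ωB97M-V/def2-TZVP in place of B3LYP-D3(BJ)/def2-SVP shifts the cyanomethyl member's reaction energy by -1.9 kcal/mol and the hydroxymethyl member's by -1.4 kcal/mol; with its sign, the difference is -3.0 kcal/mol before and -2.5 kcal/mol after the change, 0.5 kcal/mol apart. For this class the count runs over 756 pairs, which draw on 492 reactions: a pair's difference changes by a median of 0.2 kcal/mol, against 1.8 kcal/mol for a reaction energy alone, both as sizes; in eight pairs out of ten the change is 0.5 kcal/mol or less; ranking is possible at B3LYP-D3(BJ)/def2-SVP for 418 pairs: at ωB97M-V/def2-TZVP the ranking comes out the same in 390, opposite in none, too close to call in 28; this pair is one of the pairs counted for the class. In the case of one more pair from this class, the difference at B3LYP-D3(BJ)/def2-SVP serves as the estimate at ωB97M-V/def2-TZVP, to within 0.5 kcal/mol eight times out of ten; the ranking is kept in 390 of 418 ranked pairs; a difference changes by 0.2 kcal/mol in the median, a reaction energy on its own shifts by 1.8 kcal/mol: at least twice as much; the 0.5 kcal/mol reflects how the differences scatter, not how accurate either level is. Held against that rule, this pair's difference changes by 0.5 kcal/mol, within the rule's 0.5 kcal/mol; the ranking is the same both times: the hydroxymethyl member lies lower at B3LYP-D3(BJ)/def2-SVP and at ωB97M-V/def2-TZVP.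

How often such an estimate holds was counted on some computed cases of the class; for further cases it may hold less often.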